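Both paths start from the same two molecules, the azide `CS(=O)(=O)[N:3]=[N+:2]=[N-:7]` and the alkene `C/[CH:6]=[CH:5]/CC#N`. The azide is a chain of three nitrogens: N3 carries the methanesulfonyl group, N2 stands in the middle, and N7 is the free end. The alkene has its double bond between C5 and C6. C6 carries a methyl group, and C5 carries a methylene that bears the cyano group. Each path joins both ends of the nitrogen chain to the two alkene carbons, and two new bonds form. In each product a ring of five atoms holds N3, N2, N7, C5 and C6. On both paths C5-C6 drops to a single bond, and N3-N2 drops to a single bond. At each transition state the reacting atoms form a ring of five atoms as well.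

Where, then, do the paths part? Only in which nitrogen meets which carbon. Path 2 is `CS(=O)(=O)[N:3]=[N+:2]=[N-:7].C/[CH:6]=[CH:5]/CC#N>>CS(=O)(=O)[N:3]1[N:2]=[N:7][C@@H:6](C)[C@@H:5]1CC#N`. Here N3-C5 forms and N7-C6 forms, and the nitrogen with the sulfonyl group ends up bonded to the carbon with the cyano-bearing arm. Path 1 is `CS(=O)(=O)[N:3]=[N+:2]=[N-:7].C/[CH:6]=[CH:5]/CC#N>>CS(=O)(=O)[N:3]1[N:2]=[N:7][C@H:5](CC#N)[C@H:6]1C`. Here N3-C6 forms and N7-C5 forms, and the same nitrogen ends up bonded to the carbon with the methyl group. Three questions stay open. How far have the new bonds come at each transition state? How high is each barrier? Do the two products differ in energy?

How far have the new bonds come on path 2? Bond orders are Wiberg bond orders in the IAO basis, at B3LYP-D3(BJ)/def2-SVP. N3-C5 has made 30% of its change in bond order at the transition state of path 2, and N7-C6 has made 38% of its change in bond order.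

The crossed pairing comes next, with the same two carbons and the same two nitrogens. N3-C6 has made 30% of its change in bond order at the transition state of path 1, and N7-C5 has made 35% of its change in bond order.

How high are the two barriers? The level is ωB97M-V/def2-TZVP//B3LYP-D3(BJ)/def2-SVP in the gas phase, the energies are given in electronic energy and a barrier is counted from the separated molecules, unless something else is named. From path 1 to path 2 the barrier in electronic energy above the separated molecules at ωB97M-V/def2-TZVP//B3LYP-D3(BJ)/def2-SVP in the gas phase goes up by 2.9 kcal/mol, from 17.4 kcal/mol to 20.3 kcal/mol. Path 1 is favoured over path 2, of the paths computed.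

Do the products keep this gap? Each path ends in its own five-membered ring, and the two rings carry the same groups on different atoms. The reaction energy in electronic energy between the separate, relaxed molecules of the two sides at ωB97M-V/def2-TZVP//B3LYP-D3(BJ)/def2-SVP in the gas phase on path 1, -31.5 kcal/mol, and that on path 2, -31.9 kcal/mol, are about the same.

What of the transition states themselves? The transition state is early in both paths. Set against each other, the two paths are about the same in the mean share of their change in bond order that the two forming bonds have made and the synchronicity, all at the transition state. What differs between them, as drawn, is the pairing of nitrogens and carbons.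

One further pair of barriers remains, from the method that supplied the geometries. The barrier in electronic energy above the separated molecules at B3LYP-D3(BJ)/def2-SVP in the gas phase on path 2, 12.2 kcal/mol, is higher than that on path 1, 9.4 kcal/mol.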